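In `[H]/N=[CH:9]\[C@H:1](C)/[C:4](O)=[CH:3]\C>>[H]/N=[CH:9]\[C@@H:3](C)/[C:4](O)=[CH:1]\C`, C1 bears the imine carbon C9, a methyl group and a hydrogen, and its fourth neighbour is C4, which holds a hydroxyl group. Sorted by what happens to the bonds, this step stands with steps that start from one molecule, from two public data sets, recomputed at one level, in which likewise a carbon-carbon bond forms, a carbon-carbon bond breaks, a carbon-carbon single bond becomes a double bond and a carbon-carbon double bond becomes a single bond. The sorting looks at the changing bonds and at which of them share an atom, at nothing beyond in the molecule; the members hold up to 10 non-hydrogen atoms.

What stands at the other reacting atoms? C9 belongs to a terminal imine: it carries one hydrogen and is double-bonded to a nitrogen with a hydrogen of its own. C4 is double-bonded to C3, and these two carbons make up an enol. C3 bears a methyl group and a hydrogen. With four different neighbours, C1 is the stereocentre of the reactant.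

Which bonds change? C1-C9 breaks and C9-C3 forms in the same step. C1-C4 rises to a double bond, and C4-C3 drops to a single bond. At the saddle point, the reacting atoms C9, C1, C4 and C3 form a ring of four atoms.

What is new in the product, `[H]/N=[CH:9]\[C@@H:3](C)/[C:4](O)=[CH:1]\C`? The imine carbon C9 now stands on C3, which has become the stereocentre, and C1 is the enol carbon with a methyl group and a hydrogen. The connectivity of the product is that of the reactant, `[H]/N=C\[C@H](C)/C(O)=C\C`, and its stereocentre is drawn with the opposite sense: the two molecules are mirror images.

In this class one molecule passes through the saddle point; level, geometries and harmonic frequencies: B3LYP-D3(BJ)/def2-SVP; an ideal gas, 298.15 K, 1 atm; barriers count from the minimum at the reactant end of the path. The Gibbs free energy of activation is the electronic barrier plus the changes in zero-point energy and thermal enthalpy, plus the entropy term, which is minus the temperature times the change in entropy. For this step the calculation gives 66.6 kcal/mol in electronic energy and 64.3 kcal/mol in free energy: its correction is -2.3 kcal/mol. 812 of this class's steps give a median correction of -2.1 kcal/mol; their middle four fifths span -3.8 kcal/mol to -0.1 kcal/mol; the step told here lies inside that range. On a further step of the class take 2.1 kcal/mol off the electronic barrier and keep a margin of 2.0 kcal/mol: that held in at least four of five counted steps. Here: 66.6 kcal/mol less 2.1 kcal/mol leaves 64.5 kcal/mol, against 64.3 kcal/mol computed: 0.2 kcal/mol apart, inside the margin.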